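In `c1c(C2C[C@H](N(CC=O)N=2)[c:1]2[cH:9]cco2)ccc2ccccc21.F[C:6](F)F>>F[C:6](F)(F)[C@@H:9]1C=CO[C:1]1[C@H]1N(N=C(C1)c1ccc2ccccc2c1)CC=O`, C9 carries one hydrogen and is bonded to C1, which bears the ring oxygen and, as its substituent, the nitrogen-containing ring. C6 bears three fluorine atoms. Both rings of the substrate that meet at this junction are five-membered, and the nitrogen ring holds two adjacent nitrogen atoms. Elsewhere, one of these nitrogens carries a side chain ending in an aldehyde group, and the carbon of the carbon-nitrogen double bond carries a naphthyl group. In kind, the step is an attack of a small carbon radical at a carbon of a five-membered aromatic ring. Between the two sides, C9-C6 forms and no drawn bond breaks. C1-C9 falls to a single bond. In the product, C9 bears hydrogen and the trifluoromethyl group, while C1 has three neighbours and carries the unpaired electron. How long is the new bond at the transition state, and how far has the ring bond stretched there? The calculation places C9-C6 at 2.18 Å in the transition structure, against C9-C6 at 1.52 Å at the end of the path. For the ring bond, the three values are C1-C9 at 1.35 Å at the reactant end, C1-C9 at 1.38 Å at the saddle and C1-C9 at 1.50 Å at the path's product end. How high is the barrier to this addition, and where does the step come out in energy? Both energies and geometries are those of OrbMol v2, a neural network potential. Here, the measure is gas-phase free energy (Grimme's treatment of low modes, 298 K, 1 atm), from the separate molecules. For the addition of C6 to C9, the computation yields a 15.4 kcal/mol barrier. The two sides of the step differ by a -10.2 kcal/mol reaction energy, between the separated, relaxed molecules of both sides. The path began from one initial conformer. The potential stands in for ωB97M-V with def2-TZVPD. A correction fitted to DFT on related steps raised the energy of the separated reactants by four tenths of a kcal/mol.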